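`Cc1ccc[n:1]c1.Clc1ccc([C:7](=[O:9])[O:3][OH:6])cc1`

The bonds to be made and broken run among N1, O6, O3, H6 and O9 in `Cc1ccc[n:1]c1.Clc1ccc([C:7](=[O:9])[O:3][OH:6])cc1>>Cc1ccc[n+:1]([O-:6])c1.Clc1ccc([C:7]([OH:9])=[O:3])cc1`. The step drawn here, read from left to right, is an oxidation of a pyridine at nitrogen to its N-oxide by a peracid. The bonds to make are N1-O6 and H6-O9; the bonds to break are O6-H6 and O6-O3. Two molecules stand on the left. The first is a pyridine, a six-membered ring of five carbons and one nitrogen, with one methyl group on a ring carbon. N1 has two ring carbons as neighbours, each carrying a hydrogen, and one of these neighbours separates N1 from the carbon that bears the methyl group. N1 carries no hydrogen and no formal charge. The second molecule is the peracid. C7 is double-bonded to O9 and single-bonded to O3, O3 is bonded to O6, and O6 carries H6. C7 also bears a benzene ring, with a chlorine on the ring position opposite C7. Two molecules stand on the right as well. O6 is the oxygen that passes from O3 to N1, and the pyridine product has a formal positive charge on N1 and a formal negative charge on O6, with O6 bonded to no other atom. H6 passes from O6 to O9. The other product is a carboxylic acid on the chlorinated ring. In it, C7-O9 drops to a single bond, and O9 carries the former H6. O3-C7 rises to a double bond, and O3 has C7 as its one partner. One set of geometries, optimised at B3LYP-D3(BJ)/def2-SVP, serves both levels; the energies are electronic, in the gas phase; each reaction energy is taken between the separate, relaxed molecules of the two sides. The reaction energy of this step is -27.1 kcal/mol at B3LYP-D3(BJ)/def2-SVP, -23.2 kcal/mol at ωB97M-V/def2-TZVP: a shift of +3.9 kcal/mol. Among the 58 steps counted for this class, the median shift is +4.1 kcal/mol and eight of ten fall between +3.8 kcal/mol and +5.0 kcal/mol; this step is among those counted and lies inside that span. On a further step of the class, add 4.1 kcal/mol to its reaction energy at B3LYP-D3(BJ)/def2-SVP to estimate the one at ωB97M-V/def2-TZVP, give or take 0.9 kcal/mol (how far the span above reaches from its median); what the margin covers is the shift's spread among the counted steps, not the error of either level. Applied to this step, the rule turns -27.1 kcal/mol into -23.0 kcal/mol (plus 4.1 kcal/mol); the calculation at ωB97M-V/def2-TZVP has -23.2 kcal/mol; the difference, 0.2 kcal/mol, is inside the margin.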